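What changes in this step, bond by bond, and how high is its barrier?

Let us begin with the drawing, which shows every group at the reacting atoms: `FC(F)(F)O[C:2](/[CH:9]=[CH:8]/CCC[CH:4]=[CH2:6])=[CH2:7]>>FC(F)(F)O[C:2]1=[CH:9][C@H:8]2CCC[C@@H:4]2[CH2:6][CH2:7]1`. As drawn, from left to right, this step is an intramolecular Diels-Alder reaction.

The reactant is an open chain with three carbon-carbon double bonds and no ring. C2 carries the trifluoromethoxy group, attached through its oxygen, and is double-bonded to C7, a methylene end. C2 is also singly bonded to C9, and C9 is double-bonded to C8. The four carbons C7, C2, C9 and C8 therefore form a conjugated row. C9 bears one hydrogen. C8 bears one hydrogen and a chain of three methylene groups. That chain ends at C4, which bears one hydrogen and is double-bonded to C6, a second methylene end. The third double bond thus belongs to the same molecule as the row of four carbons, linked to it through the chain.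

Two bonds form: C8-C4 and C7-C6. In the same step, C2-C7, C8-C9 and C4-C6 each drop to a single bond, and C9-C2 rises to a double bond. Nothing leaves the molecule, and reactant and product are isomers.

The product has a new six-membered ring made of C2, C9, C8, C4, C6 and C7. This ring is fused along C8-C4 to a new five-membered ring that contains the three methylene groups. C2 still bears the trifluoromethoxy group, and C8 and C4 are now stereocentres with one hydrogen each.

Geometries from B3LYP-D3(BJ)/def2-SVP; on them electronic energies in the gas phase, barriers from the reactant at its lowest located minimum. The barrier of this step: 27.8 kcal/mol at M06-2X/def2-TZVP; 27.8 kcal/mol at ωB97M-V/def2-TZVP; the move, 0.0 kcal/mol. That move has a median of +0.2 kcal/mol in its class (329 steps computed alike) and runs from -0.2 kcal/mol to +0.7 kcal/mol in eight of ten: this step lies inside that span. The class's median move, +0.2 kcal/mol, is small: what counts on a next step of this class computed alike is the allowance: the barrier at M06-2X/def2-TZVP with the median added came within 0.5 kcal/mol of the barrier at ωB97M-V/def2-TZVP in eight of ten or more of these steps. This step's own sum, 28.0 kcal/mol, misses its barrier at ωB97M-V/def2-TZVP by 0.2 kcal/mol: within the allowance.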